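How high is the barrier for this addition to the three-membered ring, and how far does that figure change from one setting of the calculation to another?

Let us begin with what is drawn: `CC[C:8](C)=[N+:6]=[N-:9].C1[CH:3]=[CH:1]1>>CC[C@:8]1(C)[N:6]=[N:9][C@@H:1]2C[C@H:3]12`. On the left, C8 carries a methyl group and an ethyl group and no hydrogen. It is doubly bonded to N6, which is doubly bonded in turn to the end atom N9; N6 bears the formal plus charge and N9 the formal minus. That makes a chain of three atoms, with a substituted carbon at one end and a bare nitrogen at the other. The partner is cyclopropene, a three-membered ring: C1 and C3 are joined by the double bond, each carries one hydrogen, and the third ring atom is a methylene group bonded to both.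

Now read the right-hand side, `CC[C@:8]1(C)[N:6]=[N:9][C@@H:1]2C[C@@H:3]21`. C8 has a new neighbour, C3, and N9 has a new neighbour, C1. The two ends of the chain have met the two ends of the double bond: C8-C3 forms and N9-C1 forms, two new bonds in the same step. C8-N6 drops to a single bond, and C3-C1 drops to a single bond. N6-N9 is drawn double on both sides of the arrow, and the product is drawn with no formal charges. C8 now has three carbon neighbours and N6. The product holds a five-membered ring of C8, N6, N9, C1 and C3, and this ring shares C3-C1 with the three-membered ring, whose methylene group stays bonded to C1 and C3.

At the saddle point between the two sides, the reacting atoms form a ring of five atoms. The height of that saddle point is your question.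

Each number in a solvent rests on single points at the gas-phase geometries, in electronic energy at B3LYP-D3(BJ)/def2-SVP, and is set against the gas phase; the barrier is counted from the complex of the two partners; up to 0.5 kcal/mol counts as about the same. The calculation finds a barrier of 7.7 kcal/mol in the gas phase for this step. In the conductor-like model acetonitrile leaves the barrier unchanged to the tenth of a kcal/mol and toluene leaves it unchanged to the tenth of a kcal/mol: both count as about the same as in the gas phase. In SMD acetonitrile leaves the barrier unchanged to the tenth of a kcal/mol and toluene raises it by 0.2 kcal/mol: both count as about the same as in the gas phase. Which of the two continuum models is used, the conductor-like one or SMD, moves the barrier by no more than 0.5 kcal/mol for either solvent. The charges are IAO charges. The labelled atoms are the substituted carbon C8, the nitrogens N6 and N9, and the ring carbons C1 and C3: at them C8-C3 and N9-C1 form, C8-N6 and C3-C1 each drop to a single bond, and N6-N9 stays drawn double. The labelled atoms bear about as much charge, whatever its sign, at the transition state as at the reactant end of the path. Take 100 steps computed alike whose labelled atoms bear about as much charge, signs aside, at the transition state: acetonitrile in the conductor-like model lowers the barrier in 51 of them, leaves it about the same in 33 and raises it in 16; this step is among the 33 with about the same barrier; in SMD acetonitrile leaves this step's barrier about the same.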